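`N#CC[CH2:2][C:5](=O)[N:3]=[N+:7]=[N-:6]`

C2-N3 has to be made, and C2-C5 and N3-N7 have to be broken; these labels stand on the reaction as drawn: `N#CC[CH2:2][C:5](=O)[N:3]=[N+:7]=[N-:6]>>N#CC[CH2:2][N:3]=[C:5]=O.[N:7]#[N:6]`. The step drawn here, read from left to right, is a Curtius rearrangement.

The reactant is an acyl azide on a short chain with a cyano group at its far end. Its carbonyl carbon, C5, bears three partners: the oxygen, the methylene carbon C2 and the azide nitrogen N3. The azide is a chain of three nitrogens, N3, N7 and N6, joined by double bonds as drawn, with a formal plus charge on N7 and a formal minus charge on N6. C2 bears two hydrogens and a second methylene carbon, which carries the cyano group. The drawing holds no ring, and no hydrogen changes its place. The cyano group and the methylene carbon next to it stand unchanged on both sides of the arrow.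

C2 changes its partner in this step: C2-C5 breaks and C2-N3 forms. N3-N7 breaks as well, and this parts the azide chain between its first two nitrogens. C5-N3, a single bond in the reactant, rises to a double bond. N7-N6, drawn as a double bond in the reactant, becomes a triple bond.

Two molecules stand on the right. One is an isocyanate, in which N3 now bears C2 and C5 bears two double bonds, to N3 and to oxygen. The other is dinitrogen, made of N7 and N6, and it carries no formal charge.

Electronic energies in the gas phase, barriers from the reactant at its lowest located minimum; both levels on geometries from B3LYP-D3(BJ)/def2-SVP. From B3LYP/def2-SVP to B3LYP-D3(BJ)/def2-SVP this step's barrier goes from 36.9 kcal/mol to 37.0 kcal/mol: by +0.1 kcal/mol. Of its class 203 steps are computed alike: for them that move has a median of +0.3 kcal/mol, and eight of ten lie between -0.2 kcal/mol and +0.6 kcal/mol: this step lies inside that span. A small median move, +0.3 kcal/mol: on a next step of this class computed alike allow for 0.5 kcal/mol around the barrier at B3LYP/def2-SVP with the median added: so near the sum came to the barrier at B3LYP-D3(BJ)/def2-SVP in eight of ten or more of these steps. Tried on this step: 37.2 kcal/mol expected, 37.0 kcal/mol found at B3LYP-D3(BJ)/def2-SVP: off by 0.2 kcal/mol, inside the allowance. B3LYP-D3(BJ)/def2-SVP puts this step's barrier too high: on the same geometries ωB97M-V/def2-TZVP gives 28.3 kcal/mol.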